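I start with what is drawn. The reaction is `C[Si](C)(C)[C:1]1=[CH:6][CH2:3][C:9](=O)[O:8][C@@H:2]1C>>C[Si](C)(C)/[C:1](=[CH:2]\C)[CH:6]=[CH2:3].O=[C:9]=[O:8]`. I read the reactant atom by atom. C1 carries the trimethylsilyl group. C2, right next to it, carries a methyl group and one hydrogen, and it is a stereocentre as drawn. C9 carries the carbonyl oxygen. O8 links C9 to C2. C3 is a methylene group between C9 and C6. C6 has one hydrogen and a double bond to C1. The drawn ring has six atoms.

Now I mark the bonds. C3-C9 breaks. C2-O8 breaks. Those are the two ring bonds that go, so the ring comes apart into two molecules. One is C9 with its two oxygens, carbon dioxide. The other is the chain of C2, C1, C6 and C3. I settle the remaining bonds next. C3-C6 rises to a double bond. C1-C2 rises to a double bond. C6-C1 drops to a single bond. O8-C9 rises to a double bond. I check the chain: C3 is now a methylene end, C6 still has its one hydrogen, C1 still has the trimethylsilyl group, and C2 still has its methyl group and its hydrogen. The atom count balances, and I can name the step.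

As drawn, from left to right, this step is a retro-hetero-Diels-Alder loss of carbon dioxide from a 3,6-dihydro-2-pyranone to a diene.

One term I fix now: the charges are IAO charges and the bond orders are of Wiberg's kind, in the IAO basis.

Three things are open. Where on the path does the transition state lie? How high is it? And do C2-O8 and C3-C9 change together, or one after the other? I will take them in turn, and I need energies for that. My convention is this: energies are given in electronic energy at B3LYP-D3(BJ)/def2-SVP in the gas phase, unless something else is named, and a barrier is counted from the minimum at the reactant end of the path.

I go to a point on the climb and read the two breaking bonds side by side, with the energy next to them. 51% into the stretch of the path in which the bonds change, the electronic energy at B3LYP-D3(BJ)/def2-SVP in the gas phase stands at 35.4 kcal/mol above the minimum at the reactant end of the path; C3-C9 is 1.73 Å long (bond order 0.66), C2-O8 is 2.21 Å long (0.29).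

Next I locate the saddle point itself. The transition state lies at 55% of the stretch of the path in which the bonds change. Judged by how far the bond changes have come, the transition state is central.

How high is it? The calculation arrives at a barrier of 35.6 kcal/mol in electronic energy above the minimum at the reactant end of the path at B3LYP-D3(BJ)/def2-SVP in the gas phase. Right beside that stands a barrier of 41.5 kcal/mol in electronic energy above the minimum at the reactant end of the path at ωB97M-V/def2-TZVP//B3LYP-D3(BJ)/def2-SVP in the gas phase.

That leaves the two breaking bonds. Is there a break in the path between them? The path has a single stage. Which of the two sets the pace of the other, and where does each pass its midpoint? Along the path C3-C9 lags behind C2-O8. C2-O8 is half changed at 39% of the stretch of the path in which the bonds change, and C3-C9 is half changed at 62% of that stretch.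

I now cross to the far side of the saddle point and read the same two bonds again. 98% into the stretch of the path in which the bonds change, the electronic energy at B3LYP-D3(BJ)/def2-SVP in the gas phase stands at 18.9 kcal/mol above the minimum at the reactant end of the path; C3-C9 is 2.40 Å long (bond order 0.08), C2-O8 is 2.48 Å long (0.02). The point at 98% of that stretch is not the path's end: its energy stands 16.7 kcal/mol above the minimum at the product end of the path. The step has a 2.2 kcal/mol reaction energy in electronic energy between the minima at the two ends of the path at B3LYP-D3(BJ)/def2-SVP in the gas phase.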